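Bonds to make and break, by atom label, start from the labelled step: `Br[C:9]#[N+:5][O-:3].N#CC[N:8]=[CH2:7]>>N#CC[N:8]1[C:9](Br)=[N:5][O:3][CH2:7]1`. The step drawn here, read from left to right, is a 1,3-dipolar cycloaddition of a nitrile oxide to an imine. C9-N8 and O3-C7 are the two new bonds, and no atom leaves its partner. N8-C7 drops to a single bond. C9-N5 is triple on the left and double on the right. On the left, `Br[C:9]#[N+:5][O-:3]` is the nitrile oxide: C9 carries bromine and is joined to N5, which bears the formal plus charge, while O3 bears the formal minus charge. Its partner `N#CC[N:8]=[CH2:7]` is the imine: C7 is a methylene end, and N8 carries a cyanomethyl group, a methylene linking it to the cyano group. On the right, `N#CC[N:8]1[C:9](Br)=[N:5][O:3][CH2:7]1` is one neutral molecule with a five-membered ring running N8, C9, N5, O3, C7 and back to N8. The energies are electronic, in the gas phase; a reaction energy is the difference between the separate, relaxed molecules of the two sides; only the level of the energy changes: the geometries are those of B3LYP-D3(BJ)/def2-SVP. This step's reaction energy is -46.6 kcal/mol at M06-2X/def2-TZVP and -49.5 kcal/mol at ωB97M-V/def2-TZVP; the shift is -2.9 kcal/mol. In this class, with 74 steps counted, the median shift is -2.8 kcal/mol, with eight of ten between -3.5 kcal/mol and -1.8 kcal/mol; this step is among those counted and lies inside that span. For a further step of this class, the reaction energy at ωB97M-V/def2-TZVP is estimated as the one at M06-2X/def2-TZVP less 2.8 kcal/mol, give or take 1.0 kcal/mol, that span's farthest reach from its median; such a margin covers the move from one level to the other and says nothing of the error left at the second. For this step the rule yields -46.6 kcal/mol less 2.8 kcal/mol, that is -49.4 kcal/mol; the calculation at ωB97M-V/def2-TZVP has -49.5 kcal/mol; the difference, 0.1 kcal/mol, is inside the margin.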